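Here is the step, `C[CH2:9][OH:4].NC=[C:5]=[NH:1]>>C[CH:9]=[O:4].N/C=[CH:5]/[NH2:1]`: which bonds have to be made and broken, and how far does its barrier depend on the kind of calculation?

A carbon-hydrogen bond forms, a hydrogen-nitrogen bond forms, a carbon-hydrogen bond breaks, a hydrogen-oxygen bond breaks, a carbon-oxygen single bond becomes a double bond and a carbon-nitrogen double bond becomes a single bond: this pattern the step shares with the other members of its class, steps that start from two molecules, all from a public data set, all recomputed alike. Of a structure only the changing bonds, and which of them have an atom in common, decide on membership; 8 non-hydrogen atoms is the largest member's size.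

The bonds to make are H9-C5 and H4-N1, and the bonds to break are C9-H9 and O4-H4. Now look at the molecules that carry them. One is ethanol: C9 bears a methyl group, H9, a further hydrogen and O4, and O4 bears H4. The other is a chain of four heavy atoms, nitrogen, carbon, carbon, nitrogen. Its inner carbon C5 has a double bond to N1 and a double bond to the neighbouring carbon. N1 bears one hydrogen, and that neighbouring carbon bears one hydrogen and an amino group. C9-O4 rises to a double bond, and N1-C5 drops to a single bond. At the saddle point the reacting atoms form a ring of six atoms: C9, H9, C5, N1, H4 and O4. The products are acetaldehyde, with C9 now bearing the methyl group and one hydrogen, and a diaminoethene, with the former H9 now on C5 and N1 now an amino group bearing the former H4, the two amino groups trans across the carbon-carbon double bond.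

Counted from the separated molecules: electronic energies, gas phase, geometries from B3LYP-D3(BJ)/def2-SVP throughout. This step's barrier reads 16.1 kcal/mol at B3LYP-D3(BJ)/def2-SVP and 26.8 kcal/mol at ωB97M-V/def2-TZVP, a move by +10.7 kcal/mol. The 31 steps of its class computed alike show +10.7 kcal/mol in the median for that change, eight of ten between +9.0 kcal/mol and +11.2 kcal/mol: this step lies inside that span. The rule to carry over to a next step of this class computed alike: barrier at B3LYP-D3(BJ)/def2-SVP plus the class's median gives the barrier at ωB97M-V/def2-TZVP, within 1.7 kcal/mol for eight of ten or more of the steps counted. Taken as it is, this step's barrier at B3LYP-D3(BJ)/def2-SVP misses the one at ωB97M-V/def2-TZVP by 10.7 kcal/mol; adding the median gives 26.8 kcal/mol and leaves 0.0 kcal/mol: within the allowance. The 31 steps counted include this step.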